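The bonds to make and break are read off `[H]/N=[C:5](/N)[NH:8][CH2:9][N:7](C)C>>[NH:8]=[CH2:9].[H]/N=[C:5](/N)[N:7](C)C`. N7-C5 forms. N8-C5 breaks. C9-N7 breaks. A carbon-nitrogen bond forms, two carbon-nitrogen bonds break and a carbon-nitrogen single bond becomes a double bond: this pattern the step shares with the other members of its class, steps that start from one molecule, all from a public data set, all recomputed alike. The class takes in which changing bonds share an atom and leaves out all else in a structure; in size the members go up to 10 non-hydrogen atoms. The starting molecule `[H]/N=[C:5](/N)[NH:8][CH2:9][N:7](C)C` is a guanidine with a side chain on one nitrogen. Its central carbon C5 bears three nitrogens: an imine nitrogen on a double bond, an amino group and N8. N8 carries one hydrogen and joins C5 to the methylene carbon C9. C9 holds two hydrogens and N7, and it stands between two nitrogens. N7 is a tertiary amine nitrogen with two methyl groups, and it has no bond to C5 in the drawing. At the saddle point the reacting atoms C5, N8, C9 and N7 form a ring of four atoms. One molecule goes in and two come out. C9-N8 rises to a double bond. One product is methanimine, `[CH2:9]=[NH:8]`, with two hydrogens on C9 and one on N8. The other product, `[H]/N=[C:5](/N)[N:7](C)C`, is a guanidine whose C5 now bears the dimethylamino group through the new N7-C5 bond. Barriers from the minimum at the reactant end of the path, in electronic energy, in the gas phase, on geometries optimised at B3LYP-D3(BJ)/def2-SVP. 67.8 kcal/mol at B3LYP/def2-SVP, 65.2 kcal/mol at B3LYP-D3(BJ)/def2-SVP: this step's barrier moves by -2.6 kcal/mol between the two. The 162 steps of its class computed alike show -0.7 kcal/mol in the median for that change, eight of ten between -1.6 kcal/mol and +0.2 kcal/mol: this step lies under the lower end of that span. Here the allowance outweighs the class's median move, -0.7 kcal/mol; the barrier at B3LYP-D3(BJ)/def2-SVP of a next step computed alike is estimated by its barrier at B3LYP/def2-SVP with the class's median added, give or take 0.9 kcal/mol: the sum lay that near in eight of ten or more of the steps counted. Taken as it is, this step's barrier at B3LYP/def2-SVP misses the one at B3LYP-D3(BJ)/def2-SVP by 2.6 kcal/mol; with the median added the sum reads 67.1 kcal/mol and misses by 1.9 kcal/mol: outside the allowance. This step belongs to the 162 steps counted.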